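Frontier orbitals first, for `C[B:8](C)[O:1][C:4](c1cccc(Cl)c1)=[CH2:3].[CH2:6]=[O:7]>>C[B:8](C)[O:7][CH2:6][CH2:3][C:4](c1cccc(Cl)c1)=[O:1]`. Partner A is `[CH2:3]=[C:4]([O:1][B:8](C)C)c1cccc(Cl)c1`, which bears O1, C3, C4 and B8, and partner B is `[CH2:6]=[O:7]`, which bears C6 and O7. Convention for all of these notes: unless something else is named, an energy here is an electronic energy at ωB97X-D/def2-TZVP on geometries from B3LYP-D3(BJ)/def2-SVP in the gas phase and a barrier is counted from the complex of the two partners. Partner A has the HOMO of partner A at -6.5 eV at B3LYP-D3(BJ)/def2-SVP and the LUMO of partner A at -1.4 eV at B3LYP-D3(BJ)/def2-SVP. Partner B has the HOMO of partner B at -7.4 eV at B3LYP-D3(BJ)/def2-SVP and the LUMO of partner B at -1.3 eV at B3LYP-D3(BJ)/def2-SVP. Which pairing of filled and empty orbital lies closer? The gap from the HOMO of partner A to the LUMO of partner B at B3LYP-D3(BJ)/def2-SVP, 5.2 eV, is smaller than the gap from the HOMO of partner B to the LUMO of partner A at B3LYP-D3(BJ)/def2-SVP, 6.0 eV.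

The step drawn here, read from left to right, is an aldol addition of a boron enolate to an aldehyde over a ring of six in which boron passes from the enolate's oxygen to the aldehyde's.

Now the drawing. C4 bears O1, a chlorophenyl ring and the double bond to C3, the methylene end. O1 carries B8, and B8 has two methyl groups. C6 has two hydrogens and its double bond to O7. Two bonds form, C3-C6 and B8-O7, and one breaks, O1-B8. Along the way, C4-O1 rises to a double bond, while C3-C4 and O7-C6 each drop to a single bond.

Terms for what comes next: by bond order is meant the Wiberg bond order in the IAO basis, by charge the IAO charge, at B3LYP-D3(BJ)/def2-SVP. Which of the two new bonds has come further at the saddle point? How much of O1-B8 is gone by then? And where between the two ends does the saddle point lie?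

The reacting atoms close a ring of six there, in a chair. The optimised structure has lengths of 2.73 Å for C3-C6 and 1.71 Å for B8-O7 and 1.47 Å for O1-B8 at the transition state. For scale, the calculation has C3-C6 at 1.52 Å at the product end of the path and B8-O7 at 1.37 Å, then O1-B8 at 1.38 Å at the reactant end of the path. On the carbon side, C3-C6 stands at 11% of its change in bond order at the transition state. Around boron, B8-O7 stands at 42% of its change in bond order, and O1-B8 stands at 24% of its change in bond order. Comparing the two new bonds, B8-O7 is further along than C3-C6 at the transition state. Overall, the three forming and breaking bonds have made 25% of their change in bond order on average at the transition state, and the transition state is early.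

What is moving at this point? The structure has a single imaginary frequency of 95i cm-1, and C3-C6 makes up 82% of the stretching of the three forming and breaking bonds in the imaginary mode.

Which way has charge gone by then? Partner B has given up 0.20 e of charge at the transition state, and partner A has taken up 0.20 e of charge at the transition state.

What does it cost to bend each partner into shape? The electronic distortion energy of partner A at B3LYP-D3(BJ)/def2-SVP in the gas phase, 21.3 kcal/mol, is larger than that of partner B, 1.5 kcal/mol. Set against that stands an electronic interaction energy of -26.2 kcal/mol between the two distorted partners at the transition state at B3LYP-D3(BJ)/def2-SVP in the gas phase.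

How high is the step? The calculation puts it at a 6.9 kcal/mol barrier at ωB97X-D/def2-TZVP//B3LYP-D3(BJ)/def2-SVP in the gas phase, in electronic energy, above the complex of the two partners.

Where does the step end? Last comes a -30.2 kcal/mol reaction energy at ωB97X-D/def2-TZVP//B3LYP-D3(BJ)/def2-SVP in the gas phase, in electronic energy, between the minima at the two ends of the path.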